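How high is the barrier when this diazo compound adds to this alkyne, and how much does that figure depend on the calculation?

Start with the groups on the reacting atoms in `C[CH:9]=[N+:6]=[N-:8].CN(C)[C:7]#[C:1]C>>CN(C)[C:7]1=[C:1](C)[N:8]=[N:6][C@@H:9]1C`. The step drawn here, read from left to right, is a 1,3-dipolar cycloaddition of a diazo compound to an alkyne. In the diazo compound `C[CH:9]=[N+:6]=[N-:8]`, C9 carries a methyl group and one hydrogen and is double-bonded to N6, the nitrogen drawn with the positive charge; N6 is double-bonded in turn to the terminal N8, drawn with the negative charge. In the alkyne `CN(C)[C:7]#[C:1]C`, C7 and C1 are the two triply bonded carbons: C7 carries a dimethylamino group through its nitrogen, and C1 carries a methyl group. Two bonds form: C9-C7 joins the diazo carbon to the amino-bearing alkyne carbon, and N8-C1 joins the terminal nitrogen to the methyl-bearing alkyne carbon. C9-N6 drops to a single bond, and C7-C1 drops to a double bond. The product `CN(C)[C:7]1=[C:1](C)[N:8]=[N:6][C@@H:9]1C` is a neutral five-membered ring in which C9 now bears methyl, hydrogen, N6 and C7, while C1 bears methyl and N8.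

Geometries from B3LYP-D3(BJ)/def2-SVP; on them electronic energies in the gas phase, barriers from the complex of the two partners. This step's barrier reads 26.0 kcal/mol at M06-2X/def2-TZVP and 24.3 kcal/mol at ωB97M-V/def2-TZVP, a move by -1.7 kcal/mol. Computed alike, 54 steps of its class show a median move of -1.5 kcal/mol; eight of ten of those steps lie between -2.1 kcal/mol and -1.1 kcal/mol: this step lies inside that span. What carries over to a next step computed alike is the barrier at M06-2X/def2-TZVP plus the class's median, with an allowance of 0.6 kcal/mol, as an estimate of the barrier at ωB97M-V/def2-TZVP: eight of ten or more of the steps counted came within the allowance. With nothing added this step's barriers at M06-2X/def2-TZVP and at ωB97M-V/def2-TZVP lie 1.7 kcal/mol apart; once the median is added the distance is 0.2 kcal/mol (the sum: 24.5 kcal/mol): within the allowance. This step is itself among the 54 steps counted.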